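The bonds to be made and broken stand between the labelled atoms of `CC[C@@H:2](CC(C)C)[C:6](=O)[CH:4]=[N+:7]=[N-:1]>>CC[C@@H:2](CC(C)C)[CH:4]=[C:6]=O.[N:7]#[N:1]`. As drawn, from left to right, this step is a Wolff rearrangement. One bond forms, C2-C4, and two break, C2-C6 and C4-N7. The reactant is an acyclic alpha-diazoketone with nine carbon atoms. Its carbonyl carbon C6 bears the oxygen atom, C2 and C4. C4 carries one hydrogen atom and is doubly bonded to N7, and N7 is doubly bonded in turn to the terminal nitrogen N1. N7 has a formal positive charge and N1 a formal negative charge, and the molecule as a whole is neutral. C2 is a stereocentre bearing a hydrogen atom, an ethyl group, an isobutyl group and C6. These three substituents on C2 keep their bonds throughout, as does the hydrogen atom on C4, and the carbon-oxygen bond is drawn double on both sides. C6-C4 rises to a double bond, and N7-N1 rises to a triple bond. The right-hand side holds two neutral molecules. N7 and N1 leave as dinitrogen, free of formal charges. The other product is a ketene: C4 now bears C2, its hydrogen atom and a double bond to C6, while C6 bears double bonds to C4 and to oxygen. At the stereocentre C2, as drawn, C4 stands in the place that C6 held, with the same sense of chirality. Counted from the reactant at its lowest located minimum: electronic energies, gas phase, geometries from B3LYP-D3(BJ)/def2-SVP throughout. At M06-2X/def2-TZVP this step's barrier is 37.4 kcal/mol, at ωB97M-V/def2-TZVP 33.7 kcal/mol: a move by -3.7 kcal/mol. Over 97 steps of the class, computed alike, that change has a median of -4.0 kcal/mol; its middle eight tenths run from -4.3 kcal/mol to -3.7 kcal/mol: this step lies at the upper edge of that span. Add the class's median to a barrier at M06-2X/def2-TZVP: in eight of ten or more of these steps the sum lay within 0.3 kcal/mol of the barrier at ωB97M-V/def2-TZVP; on a next step of the class allow for as much. This step's own sum, 33.4 kcal/mol, misses its barrier at ωB97M-V/def2-TZVP by 0.3 kcal/mol: within the allowance.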